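The starting material is `COC(=O)[C:6]1([N+:8](=[O:7])[O-:4])CC[CH2:1]1`. C6 sits in a four-membered ring and carries two groups, the nitro group and the ester group, and its ring neighbour C1 is a methylene carbon that holds H1. The step as drawn is `COC(=O)[C:6]1([N+:8](=[O:7])[O-:4])CC[CH2:1]1>>COC(=O)[C:6]1=[CH:1]CC1.[N:8](=[O:7])[OH:4]`. As drawn, from left to right, this step is a five-centre loss of nitrous acid from a nitroalkane.

Reading one side against the other, H1-C1 breaks, C6-N8 breaks, H1-O4 forms, and C1-C6 rises to a double bond. The four-membered ring survives, now with a double bond in it, and the ester group stays on C6. The ring product is `COC(=O)[C:6]1=[CH:1]CC1`, and the nitro group ends up as `[O:7]=[N:8][OH:4]`, with the former H1 on O4.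

The saddle point and the minima on both sides were optimised at B3LYP-D3(BJ)/def2-SVP. At the saddle point the ester carbonyl is s-cis: its oxygen stands on the same side of its bond to C6 as the forming double bond C1-C6. How high is the barrier for this step? What number comes out when those structures are taken unchanged to other levels? And what separates the two sides once the products have moved apart?

For the energies, the level is B3LYP-D3(BJ)/def2-SVP in the gas phase, the energies are given in electronic energy and a barrier is counted from the reactant at its lowest located minimum, unless something else is named. The optimised structures give a 46.4 kcal/mol barrier above the reactant at its lowest located minimum, in electronic energy at B3LYP-D3(BJ)/def2-SVP in the gas phase. A single point on those structures gives a 47.5 kcal/mol barrier above the reactant at its lowest located minimum, in electronic energy at B3LYP/6-31G(d)//B3LYP-D3(BJ)/def2-SVP in the gas phase. The last single point comes out at a 47.5 kcal/mol barrier above the reactant at its lowest located minimum, in electronic energy at PBE0-D3(BJ)/def2-TZVP//B3LYP-D3(BJ)/def2-SVP in the gas phase.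

Now the two sides of the step. The optimisation level yields a reaction energy of 26.6 kcal/mol between the separate, relaxed molecules of the two sides, in electronic energy at B3LYP-D3(BJ)/def2-SVP in the gas phase. Next in line stands a reaction energy of 20.3 kcal/mol between the separate, relaxed molecules of the two sides, in electronic energy at B3LYP/6-31G(d)//B3LYP-D3(BJ)/def2-SVP in the gas phase. The calculation closes this series with a reaction energy of 25.1 kcal/mol between the separate, relaxed molecules of the two sides, in electronic energy at PBE0-D3(BJ)/def2-TZVP//B3LYP-D3(BJ)/def2-SVP in the gas phase.

Back at the saddle point, set beside the barrier from the optimisation itself, going from B3LYP-D3(BJ)/def2-SVP to B3LYP/6-31G(d)//B3LYP-D3(BJ)/def2-SVP, in electronic energy in the gas phase, raises the barrier, counted from the reactant at its lowest located minimum, by 1.1 kcal/mol.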